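`[cH:6]1[cH:5][n:9][n:3][cH:11][n:8]1.CC(C)C(=O)[CH:2]=[CH2:10]`

On the alkene, C2 carries a carbonyl group and C10 is a methylene end. In the ring, C11 is bonded to two nitrogens, N3 and N8, and C5 to one, N9, and each of these two ring carbons carries one hydrogen. The reaction as drawn is `[cH:6]1[cH:5][n:9][n:3][cH:11][n:8]1.CC(C)C(=O)[CH:2]=[CH2:10]>>CC(C)C(=O)[C@@H:2]1[C@H:11]2[N:3]=[N:9][C@H:5]([CH:6]=[N:8]2)[CH2:10]1`. As drawn, from left to right, this step is a Diels-Alder reaction of an azine with an alkene.

What is each molecule? `[cH:6]1[cH:5][n:9][n:3][cH:11][n:8]1` is a six-membered ring of three carbons and three nitrogens. Its atoms run C6, C5, N9, N3, C11, N8, and N8 is bonded back to C6. `[CH2:10]=[CH:2]C(=O)C(C)C` is a vinyl ketone whose carbonyl carbon is bonded to C2 and to an isopropyl group. On the product side, `CC(C)C(=O)[C@H:2]1[CH2:10][C@H:5]2[CH:6]=[N:8][C@@H:11]1[N:3]=[N:9]2` is one bicyclic molecule with bridgeheads C5 and C11, linked by three bridges: N9 and N3, C6 and N8, C10 and C2.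

Which bonds are new and which are gone? C5-C10 and C11-C2 are the two new bonds, and no link between atoms is gone. C10-C2 drops to a single bond, as do C5-N9, N3-C11, C6-C5 and C11-N8. N9-N3 rises to a double bond, and so does C6-N8.

A reaction energy is the difference between the separate, relaxed molecules of the two sides; the geometries come from B3LYP-D3(BJ)/def2-SVP and stay the same at both levels; electronic energies in the gas phase are used throughout.

This step's reaction energy is -16.6 kcal/mol at B3LYP-D3(BJ)/def2-SVP and -20.1 kcal/mol at ωB97M-V/def2-TZVP; that is a shift of -3.5 kcal/mol.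

Within the class, over 586 counted steps, shifts run from -5.1 kcal/mol to -2.7 kcal/mol in eight cases of ten, with a median of -3.8 kcal/mol; among those counted, this step lies inside that span.

As to a further step of the class, take 3.8 kcal/mol off its reaction energy at B3LYP-D3(BJ)/def2-SVP to estimate the one at ωB97M-V/def2-TZVP, give or take 1.3 kcal/mol (how far the span above reaches from its median); such a margin covers the move from one level to the other and says nothing of the error left at the second.

This step by the rule: -16.6 kcal/mol less 3.8 kcal/mol comes to -20.4 kcal/mol; the value computed at ωB97M-V/def2-TZVP is -20.1 kcal/mol; the difference, 0.3 kcal/mol, is inside the margin.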